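What do the structures alone tell? In `C[C:2](/[N:7]=[CH:1]\N)=[CH:9]\O` the carbon C2 bears a methyl group and is doubly bonded to C9, whose other neighbour is a hydroxyl group. C2 is also singly bonded to the nitrogen N7, and N7 is doubly bonded to C1, which bears an amino group. The chain C9, C2, N7, C1 is open, with a heteroatom substituent on each of its end carbons.

In `C[C:2]1=[N:7][CH:1](N)[CH:9]1O` these two ends are joined. C9-C1 forms, so a ring closes. C2-C9 drops to a single bond. C2-N7 rises to a double bond. C1-N7 drops to a single bond. The methyl, hydroxyl and amino groups stay where they were. At the saddle point the reacting atoms form a ring of four atoms.

The whole rearrangement is written as `C[C:2](/[N:7]=[CH:1]\N)=[CH:9]\O>>C[C:2]1=[N:7][CH:1](N)[CH:9]1O`. The saddle point and the minima on both sides of it were optimised at B3LYP-D3(BJ)/def2-SVP, and every other level here is a single point on those geometries.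

A sceptic has to ask what any quoted barrier refers to. How high is the climb, counted from where, and in which kind of energy? Here is the convention: barriers are counted from the minimum at the reactant end of the path; unless something else is named they are given in electronic energy, in the gas phase, at B3LYP-D3(BJ)/def2-SVP.

The next thing to know is how much of that number belongs to the choice of level. What does the dispersion term do on its own? The calculation gives a plain reply: at B3LYP-D3(BJ)/def2-SVP, in electronic energy, the D3(BJ) dispersion term moves the barrier, counted from the minimum at the reactant end of the path, by 0.0 kcal/mol, which counts as about the same.

What does going to another functional together with another basis set do? According to the calculation, in electronic energy in the gas phase, the change from B3LYP-D3(BJ)/def2-SVP to M06-2X/def2-TZVP//B3LYP-D3(BJ)/def2-SVP moves the barrier, counted from the minimum at the reactant end of the path, by 0.3 kcal/mol, which counts as about the same.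

And the remaining level? There the calculation finds that in electronic energy in the gas phase, the change from B3LYP-D3(BJ)/def2-SVP to ωB97M-V/def2-TZVP//B3LYP-D3(BJ)/def2-SVP lowers the barrier, counted from the minimum at the reactant end of the path, by 2.0 kcal/mol.

With the shifts known, the barriers themselves can be asked for, level by level in the same order. The calculation finds that the barrier in electronic energy above the minimum at the reactant end of the path in the gas phase, always with the saddle point and the minima on both sides as optimised at B3LYP-D3(BJ)/def2-SVP, comes to 47.3 kcal/mol at B3LYP-D3(BJ)/def2-SVP, 47.4 kcal/mol at B3LYP/def2-SVP, 47.7 kcal/mol at M06-2X/def2-TZVP and 45.3 kcal/mol at ωB97M-V/def2-TZVP.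

One question is still open: where does the ring lie relative to the open chain? At the geometry's own level the calculation gives a reaction energy of 13.5 kcal/mol in electronic energy between the minima at the two ends of the path at B3LYP-D3(BJ)/def2-SVP in the gas phase. With the dispersion term left out it gives a reaction energy of 13.3 kcal/mol in electronic energy between the minima at the two ends of the path at B3LYP/def2-SVP//B3LYP-D3(BJ)/def2-SVP in the gas phase. The next level yields a reaction energy of 9.8 kcal/mol in electronic energy between the minima at the two ends of the path at M06-2X/def2-TZVP//B3LYP-D3(BJ)/def2-SVP in the gas phase. For the remaining level the calculation gives a reaction energy of 7.1 kcal/mol in electronic energy between the minima at the two ends of the path at ωB97M-V/def2-TZVP//B3LYP-D3(BJ)/def2-SVP in the gas phase.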